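Look at what sits at the reacting atoms in the drawing in front of you: `c1cc([C:4]#[CH:6])co1.C1CO[BH:2]O1>>c1cc(/[CH:4]=[CH:6]/[B:2]2OCCO2)co1`. The step drawn here, read from left to right, is a hydroboration of an alkyne by a free monomeric borane, boron and hydrogen adding to one side over four centres. What are the two molecules? The alkyne is `[CH:6]#[C:4]c1ccoc1`, a furan ring that carries the triple bond on a ring carbon with no bond to the ring oxygen. C4 is the alkyne carbon bonded to that ring carbon, and C6 is the terminal carbon, which bears one hydrogen. The borane is `[BH:2]1OCCO1`, a five-membered ring of boron, two oxygens and two methylene carbons. B2 bears H2 and the two ring oxygens. Which bonds change? Two bonds form, C6-B2 and C4-H2, and one breaks, B2-H2. C6-C4 is drawn triple on the left and double on the right. And what is new in the product, `[CH:6](=[CH:4]\c1ccoc1)/[B:2]1OCCO1`? You now have an alkene: C6 bears boron and its original hydrogen, and C4 bears the former H2 and the furan ring. The two barriers are taken from the separated molecules; one level serves throughout, B3LYP-D3(BJ)/def2-SVP in the gas phase, for geometries and harmonic frequencies too; in this class two molecules meet at the saddle point. The zero-point energy is the vibrational energy left at absolute zero; the saddle point's share less the starting point's is added to the electronic barrier. In electronic energy the barrier is 33.3 kcal/mol, with zero-point energy 33.1 kcal/mol: this step's correction comes to -0.2 kcal/mol. In the 76 steps counted for this class the median correction is +1.8 kcal/mol, four in five from +0.1 kcal/mol to +2.2 kcal/mol; this step's correction lies under that range. For a further step of the class: its electronic barrier plus 1.8 kcal/mol, margin 1.7 kcal/mol: enough in at least four of five counted steps. Checked on this step itself: 35.1 kcal/mol from the rule, 33.1 kcal/mol from the calculation, a distance of 2.0 kcal/mol, outside the margin.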